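The question is what happens, bond by bond, when `[BH3-:4][NH3+:3]` meets `C/[N:5]=[CH:8]/C1CC1` and the two give `BN` and `CNCC1CC1`.

Two bonds have to be made, H3-N5 and H4-C8, and two have to be broken, H3-N3 and B4-H4. The labelled reaction is `[BH3-:4][NH3+:3].C/[N:5]=[CH:8]/C1CC1>>[BH2:4][NH2:3].C[NH:5][CH2:8]C1CC1`. In `[BH3-:4][NH3+:3]`, boron B4 and nitrogen N3 are joined directly. B4 carries three hydrogens and a formal negative charge, and N3 carries three hydrogens and a formal positive charge. H4 is one of the hydrogens on B4, and H3 is one of those on N3. In `C/[N:5]=[CH:8]/C1CC1`, N5 bears a methyl group and is double-bonded to C8, and C8 carries one hydrogen and a cyclopropyl ring of three carbon atoms.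

H3 has to travel from N3 to N5 and H4 from B4 to C8, so C8-N5 drops to a single bond. In `C[NH:5][CH2:8]C1CC1`, N5 carries the methyl group, C8 and the former H3, while C8 carries the ring, the former H4 and its original hydrogen. In `[BH2:4][NH2:3]`, B4 and N3 each keep two hydrogens.

Three things are open. How high is the barrier? Where on the path does the transition state lie? Do the bonds change together or one after the other?

Energies and bond orders enter from here on. Unless something else is named, an energy here is an electronic energy at B3LYP-D3(BJ)/def2-SVP in the gas phase, and a barrier is counted from the complex of the two partners. Charges are IAO charges and bond orders are Wiberg bond orders in the IAO basis.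

Start at the reactant end, with the two travelling hydrogens and the four atoms between which they move. In the calculation, at 6% of the stretch of the path in which the bonds change the electronic energy at B3LYP-D3(BJ)/def2-SVP in the gas phase is 13.0 kcal/mol above the complex of the two partners, with H3-N5 at 1.63 Å (bond order 0.17), H4-C8 at 2.03 Å (0.05), H3-N3 at 1.06 Å (0.74), B4-H4 at 1.22 Å (0.91).

The eye goes next to the top of the climb. How high is it? The calculation finds a 21.7 kcal/mol barrier in electronic energy above the complex of the two partners at B3LYP-D3(BJ)/def2-SVP in the gas phase. Beside it stands a 25.1 kcal/mol barrier in electronic energy above the complex of the two partners at ωB97M-V/def2-TZVP//B3LYP-D3(BJ)/def2-SVP in the gas phase.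

Where does that summit lie? On the computed path, the transition state lies at 38% of the stretch of the path in which the bonds change. As for its character, judged by how far the bond changes have come, the transition state is early.

Now the question of the bonds. Seen whole, the path has a single stage. For the hydrogen passing between the two nitrogen atoms, at the transition state, H3-N3 and H3-N5 are about equally far along. For the hydrogen passing from boron to carbon, B4-H4 and H4-C8 are about equally far along at the transition state.

The midpoints of the four changes give the same question an answer along the whole stretch. On the nitrogen side, H3-N5 reaches half of its change at 39% of the stretch of the path in which the bonds change, and H3-N3 reaches half of its change at 39% of that stretch. On the boron and carbon side, H4-C8 reaches half of its change at 50% of that stretch, and B4-H4 reaches half of its change at 48% of that stretch.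

What is left to look at is the product side of the stretch: the two hydrogens at their new atoms, their distances from N3 and B4, and the energy there. Then comes this point of the computed path: at 77% of the stretch of the path in which the bonds change the electronic energy at B3LYP-D3(BJ)/def2-SVP in the gas phase is 1.1 kcal/mol below the complex of the two partners, with H3-N5 at 1.02 Å (bond order 0.84), H4-C8 at 1.14 Å (0.80), H3-N3 at 1.83 Å (0.07), B4-H4 at 1.76 Å (0.13).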